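Let us start with what the forecaster could see, and what not. It had the two drawn structures, the list of bonds that change, and the question. It had no number from any calculation.

Look at the reactant yourself: `CO[C:5]1([O:3]C)[NH:1][CH:7]1N`. You see a ring of three atoms, N1, C5 and C7. C5 carries two methoxy groups, one of them through O3, and C7 carries an amino group. Now the product: `[H]/[N:1]=[C:5](\OC)[CH:7](N)[O:3]C`. The ring is gone. What has to happen? C7-N1 breaks, C5-O3 breaks, C7-O3 forms, and C5-N1 rises to a double bond. The methoxy group on O3 moves from one carbon to its neighbour, and the four reacting atoms N1, C5, O3 and C7 make up a ring of four at the transition state.

How did the forecaster get from there to its guesses? The forecaster reasoned that opening the small ring and making the carbon-nitrogen double bond would push the step along. It expected positive character to build at C7 as the ring bond gave way, and it expected the lone pair of the amino group to steady that carbon. The forecaster thought that the methoxy group staying on C5 would help in the same way at the other carbon. The forecaster argued that three bonds changing at once would keep the climb from being small, while the helping groups should keep it within the range of ordinary one-molecule skeletal shifts. For the geometry, the forecaster pictured O3 bridging the two carbons. It expected the ring bond from C7 to nitrogen to be stretched but still partly there, and it expected the new bond from C7 to oxygen to be about as far along. The forecaster concluded that breaking and making would balance, so that the transition state would sit in the middle of the path.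

Now the calculation, geometry to begin with. The saddle point shows 2.26 Å for C7-O3 and 2.28 Å for C7-N1 and 1.64 Å for C5-O3 at the transition state. For reference, the calculation gives a C7-N1 distance of 1.52 Å at the reactant end of the path and a C5-O3 distance of 1.38 Å, and the new bond ends as a C7-O3 distance of 1.43 Å at the product end of the path.

How far has each bond come? A word on the yardstick: charges are IAO charges and bond orders are Wiberg bond orders in the IAO basis, at B3LYP-D3(BJ)/def2-SVP. With that in hand, C7-N1 stands at 86% of its change in bond order at the transition state, and C5-O3 stands at 42% of its change in bond order. As for the new bond, C7-O3 stands at 12% of its change in bond order. So the new bond lags well behind the breaking ring bond, though the forecaster had expected it to be about as far along. On average the three forming and breaking bonds stand at 47% of their change in bond order. What about the sequence? Along the path C7-N1 changes before C5-O3, and along the path C7-O3 lags behind C5-O3. The path runs in one stage.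

And the charges? On the carbon that is let go, the calculation gives a charge of 0.04 e on C7 at the reactant end of the path and a charge of 0.15 e on C7 at the transition state. The nitrogen carries a charge of -0.65 e on N1, and the travelling oxygen a charge of -0.50 e on O3.

Now you need an energy, and with it a convention: what follows is electronic energy at ωB97M-V/def2-TZVP on geometries from B3LYP-D3(BJ)/def2-SVP in the gas phase wherever nothing else is named, with each barrier counted from the minimum at the reactant end of the path. How high is the climb? The calculation gives a barrier of 33.7 kcal/mol in electronic energy above the minimum at the reactant end of the path at ωB97M-V/def2-TZVP//B3LYP-D3(BJ)/def2-SVP in the gas phase. Beyond the saddle point the calculation gives a reaction energy of -22.0 kcal/mol in electronic energy between the minima at the two ends of the path at ωB97M-V/def2-TZVP//B3LYP-D3(BJ)/def2-SVP in the gas phase.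

That leaves the verdicts, item by item. On the barrier: the blind forecast of 33.0 kcal/mol for the barrier in electronic energy above the minimum at the reactant end of the path at ωB97M-V/def2-TZVP//B3LYP-D3(BJ)/def2-SVP in the gas phase came out 0.7 kcal/mol too low, which counts as a hit. On the place of the transition state: the blind forecast that the transition state would be central holds: the transition state is central. On the new bond to oxygen: the blind forecast of 1.95 Å for C7-O3 at the transition state came out 0.31 Å too short. On the ring bond: the forecast of 2.05 Å for C7-N1 came out 0.23 Å too short.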